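`CC[S@@:4](=O)[O:8][CH2:9][CH:2]=[CH2:3]`

Sulfur S4 of the reactant carries an ethyl group, a doubly bonded oxygen and the singly bonded oxygen O8, and O8 carries the allyl group through its methylene carbon C9: `CC[S@@:4](=O)[O:8][CH2:9][CH:2]=[CH2:3]>>CC[S@:4](=O)([CH2:3][CH:2]=[CH2:9])=[O:8]`. The step drawn here, read from left to right, is a [2,3] rearrangement of an allyl sulfinate to an allyl sulfone. Next to C9 stands C2, which bears one hydrogen and is doubly bonded to the terminal methylene carbon C3. The bond C9-O8 breaks, and C3-S4 forms as a new bond. C3-C2 drops to a single bond, C2-C9 rises to a double bond, and O8-S4 rises to a double bond. At the saddle point the reacting atoms S4, O8, C9, C2 and C3 form a ring of five atoms. In the product `[CH2:9]=[CH:2][CH2:3][S:4](=O)(=[O:8])CC`, S4 bears C3 and two doubly bonded oxygens, and C9 is the new terminal methylene carbon. B3LYP-D3(BJ)/def2-SVP, gas phase, for energies, geometries and harmonic frequencies alike; in this class one molecule passes through the saddle point, and both barriers count from the reactant at its lowest located minimum. A barrier with zero-point energy is the electronic barrier plus the change in the energy that vibrations retain at absolute zero. -1.0 kcal/mol: that is the correction of this step, whose barrier is 34.8 kcal/mol in electronic energy and 33.8 kcal/mol with zero-point energy. Among 48 steps of this class the correction runs from -1.4 kcal/mol to -0.9 kcal/mol in four cases of five, with -1.1 kcal/mol as its median; the step told here lies inside that range. To estimate a further step of this class, take 1.1 kcal/mol off its electronic barrier and expect to be within 0.3 kcal/mol, as for at least four in five counted steps. What the median correction gives here, 33.7 kcal/mol, misses the computed 33.8 kcal/mol by 0.1 kcal/mol: inside the margin.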